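In `CC(=O)[CH:5]=[N+:4]=[N-:1].CC(C)[C:8]#[CH:6]>>CC(=O)[C@H:5]1[N:4]=[N:1][C:8](C(C)C)=[CH:6]1` two bonds have to be made: C5-C6 forms between the diazo carbon and the alkyne carbon that bears hydrogen, and N1-C8 forms between the terminal nitrogen and the alkyne carbon that bears the alkyl group. The diazo ketone has C5 bonded to one hydrogen and to the carbonyl carbon of an acetyl group, N4 as the central nitrogen with a formal positive charge, and N1 as the terminal nitrogen with a formal negative charge. The terminal alkyne has one hydrogen on C6 and an isopropyl group on C8, joined through its methine carbon. No bond is cut outright: C5-N4 drops to a single bond, and C6-C8, a triple bond in the alkyne, drops to a double bond. What is new in the product is a ring of five atoms that carries no formal charges, with C5 as its one saturated carbon, a stereocentre as drawn.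

We have computed 48 reactions of this reaction's class ourselves and counted them into a card (a summary in numbers, counted over reactions of one class); as drawn, each of them is a 1,3-dipolar cycloaddition of a diazo compound to an alkyne; these reactions all pair a diazo compound with a terminal alkyne; of each the card counts the path that bonds the substituted carbon of the alkyne to the nitrogen end of the dipole. The card's members are told apart by the group on the diazo carbon and the group on the triple bond; no other drawn feature differs among them. The level is ωB97M-V/def2-TZVP//B3LYP-D3(BJ)/def2-SVP in the gas phase, the energies are electronic, and a barrier counts from the separated molecules. 15.1 kcal/mol is the card's median barrier, and 11.1 kcal/mol to 18.4 kcal/mol holds eight of ten of its barriers. As an estimate for a member left out, the median of the others has a mean absolute error of 2.2 kcal/mol; for 44% of the members it lies within two kcal/mol. For this reaction the estimate, the median of the other members, is 15.1 kcal/mol. Calculated, this reaction's barrier is 18.0 kcal/mol. Of the card's barriers eight in ten fill a range, and this one lies inside it. The estimate is 2.9 kcal/mol too low; this miss is larger than the card's mean error, 2.2 kcal/mol. At the saddle point, eight of ten of the card's reactions show C5-C6 at 2.15 Å to 2.25 Å; estimate 2.21 Å, calculation 2.21 Å; eight of ten of the card's reactions show N1-C8 at 2.30 Å to 2.54 Å; estimate 2.39 Å, calculation 2.27 Å.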